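One bond has to be made in `C[C:1]#[N+:8][CH-:2][C:3](Cc1ccccc1)=[CH2:7]>>C[C:1]1=[N:8][CH:2]=[C:3](Cc2ccccc2)[CH2:7]1`, namely C1-C7, and none has to be broken outright. As drawn, from left to right, this step is a 1,5-electrocyclisation of a C-vinyl nitrile ylide. In the reactant the reacting atoms form an open chain that runs C1, N8, C2, C3, C7. C1 carries a methyl group and is joined to N8 by a triple bond, and N8 bears the formal positive charge. C2 carries one hydrogen and the formal negative charge, and it stands between N8 and C3. C3 carries a benzyl group and is joined by a double bond to C7, the methylene end of the chain. In the product, the new C1-C7 bond links the two ends of the chain and closes a five-membered ring of four carbons and one nitrogen. The triple bond C1-N8 becomes a double bond, C2-C3 rises to a double bond, and C3-C7 drops to a single bond. The product carries no formal charge. In this class one molecule passes through the saddle point; level, geometries and harmonic frequencies: B3LYP-D3(BJ)/def2-SVP, gas phase; both barriers count from the reactant at its lowest located minimum. At absolute zero the vibrations still hold energy, the zero-point energy; its change up to the saddle point corrects the electronic barrier. This step's barrier goes from 14.4 kcal/mol in electronic energy to 14.0 kcal/mol with zero-point energy: by -0.4 kcal/mol. -0.5 kcal/mol is the median correction over 73 of the class's steps, and -0.6 kcal/mol to -0.3 kcal/mol holds four in five of them; the step told here lies inside that range. Taking 0.5 kcal/mol off the electronic barrier of each of these steps gave the one with zero-point energy to within 0.2 kcal/mol in at least four cases in five: the margin to keep. Here: 14.4 kcal/mol less 0.5 kcal/mol leaves 13.9 kcal/mol, against 14.0 kcal/mol computed: 0.1 kcal/mol apart, inside the margin.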